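`c1ccc([C@H:7]([CH:1]=[CH2:5])[O:8][C:3]#[N:6])cc1`

Notes to self on the allyl cyanate rearrangement. One bond has to be made, N6-C5, and one has to be broken, O8-C7. The reactant is `c1ccc([C@H:7]([CH:1]=[CH2:5])[O:8][C:3]#[N:6])cc1` and the product is `c1ccc(/[CH:7]=[CH:1]\[CH2:5][N:6]=[C:3]=[O:8])cc1`.

Reading the reactant as drawn: C7 carries the phenyl ring, the vinyl group made of C1 and C5, and the oxygen O8. O8 is bonded to C3, and C3 is triply bonded to N6. In the product the nitrogen N6 sits on the methylene carbon C5, and O8 is attached to C3 alone. The drawn structures also show what the remaining four bonds do. C7-C1 rises to a double bond. C1-C5 drops to a single bond. C3-O8 rises to a double bond. N6-C3 drops to a double bond. Counting round C7, C1, C5, N6, C3, O8 and back to C7, the reacting atoms form a ring of six at the transition state.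

Questions to carry along the path. Do N6-C5 and O8-C7 change together or one after the other? Where on the path does the transition state lie? How high is the top, and where does the energy stand at the product end?

Conventions, so I do not mix things up when I reread this: by bond order is meant the Wiberg bond order in the IAO basis, by charge the IAO charge. For the energies, the level is B3LYP-D3(BJ)/def2-SVP in the gas phase and the energies are given in electronic energy, unless something else is named; a barrier is counted from the minimum at the reactant end of the path.

Start at the reactant end of the stretch and look at two things, the gap between N6 and C5 and the length of the bond from O8 to C7. In the calculation, at 2% of the stretch of the path in which the bonds change the electronic energy at B3LYP-D3(BJ)/def2-SVP in the gas phase is 4.7 kcal/mol above the minimum at the reactant end of the path, with N6-C5 at 2.90 Å (bond order 0.02), O8-C7 at 1.57 Å (0.75).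

Next thing to look at is the top of the profile, with the same two distances in view. On where it sits, the transition state lies at 32% of the stretch of the path in which the bonds change. At that spot, at 32% of the stretch of the path in which the bonds change the electronic energy at B3LYP-D3(BJ)/def2-SVP in the gas phase is 10.4 kcal/mol above the minimum at the reactant end of the path, with N6-C5 at 2.58 Å (bond order 0.13), O8-C7 at 2.05 Å (0.33).

Height of the top, written down once for each level I have. The path itself has a barrier of 10.4 kcal/mol in electronic energy above the minimum at the reactant end of the path at B3LYP-D3(BJ)/def2-SVP in the gas phase. A single-point energy on the same geometries yields a barrier of 16.3 kcal/mol in electronic energy above the minimum at the reactant end of the path at ωB97M-V/def2-TZVP//B3LYP-D3(BJ)/def2-SVP in the gas phase.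

Now the sequence question. For the two bonds, along the path O8-C7 changes before N6-C5. To pin each bond to a place, O8-C7 is half changed at 25% of the stretch of the path in which the bonds change, while N6-C5 is half changed at 67% of that stretch.

Finally the product end. What to check there is whether N6 has settled on C5 and how much contact is left between O8 and C7. The computed path shows that at 98% of the stretch of the path in which the bonds change the electronic energy at B3LYP-D3(BJ)/def2-SVP in the gas phase is 19.4 kcal/mol below the minimum at the reactant end of the path, with N6-C5 at 1.52 Å (bond order 0.89), O8-C7 at 2.76 Å (0.01).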